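I start with what is drawn. One partner is `C[NH:5][CH3:8]`: a nitrogen, N5, that carries one hydrogen and two methyl groups, and one of those methyl carbons is C8. The other partner is `N/[N:2]=[CH:1]\O`: a carbon, C1, that bears a hydroxyl group and one hydrogen and is double-bonded to N2, which in turn carries an amino group. The product is `C[NH:5][CH:1](O)[N:2]([CH3:8])N`. I compare the two sides. N5-C1 forms. C8-N2 forms. C8-N5 breaks. C1-N2 drops to a single bond. The four reacting atoms N5, C1, N2 and C8 close a ring of four atoms at the transition state. A methyl group has to be handed from one nitrogen to another across that ring.

What would one say from the structures alone? The forecaster reasoned that a methyl group should be a poor migrator between heteroatoms, so the climb was expected to lie above that of an ordinary amine addition. The forecaster thought that the lone pair on N5 would attack C1 as the opening motion. It reasoned that N5 would turn positive through that bonding, so that its bond to C8 should weaken and stretch. N2 was expected to take up the methyl group only once the addition had given it negative character, so C8-N5 should change before C8-N2. The forecaster pictured a saddle point with a stretched methyl-nitrogen bond and an advanced N5-C1 bond, and it expected that point to come late. It also expected two stages under one barrier, the addition and then the methyl shift, with no minimum between them.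

Now I walk the path. I fix the conventions before anything else: by bond order is meant the Wiberg bond order in the IAO basis, by charge the IAO charge. For the energies, energies are given in electronic energy at B3LYP-D3(BJ)/def2-SVP in the gas phase, unless something else is named, and a barrier is counted from the complex of the two partners.

I pick a point in the middle of the stretch and look at all three bonds around N5 and C8. 50% into the stretch of the path in which the bonds change, the electronic energy at B3LYP-D3(BJ)/def2-SVP in the gas phase stands at 61.4 kcal/mol above the complex of the two partners; N5-C1 is 1.55 Å long (bond order 0.76), C8-N2 is 2.37 Å long (0.11), C8-N5 is 1.75 Å long (0.82).

Where is the top? The transition state lies at 66% of the stretch of the path in which the bonds change. At that top the path shows a 73.8 kcal/mol barrier in electronic energy above the complex of the two partners at B3LYP-D3(BJ)/def2-SVP in the gas phase. With the second functional on the same geometry I get a 76.7 kcal/mol barrier in electronic energy above the complex of the two partners at ωB97M-V/def2-TZVP//B3LYP-D3(BJ)/def2-SVP in the gas phase. On the height, the blind forecast of 55.0 kcal/mol for the barrier in electronic energy above the complex of the two partners at B3LYP-D3(BJ)/def2-SVP in the gas phase came out 18.8 kcal/mol too low.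

Next I step beyond the top and look at where the methyl carbon stands between its two nitrogens. 76% into the stretch of the path in which the bonds change, the electronic energy at B3LYP-D3(BJ)/def2-SVP in the gas phase stands at 69.8 kcal/mol above the complex of the two partners; N5-C1 is 1.46 Å long (bond order 0.95), C8-N2 is 2.12 Å long (0.62), C8-N5 is 2.12 Å long (0.29).

Do the bonds change one after the other? For the amine attack against the methyl release, along the path N5-C1 changes before C8-N5. For the two new bonds, along the path C8-N2 lags behind N5-C1.

That leaves the two bonds at the methyl carbon. The blind forecast that C8-N5 would change before C8-N2 along the path has the numbers leaning for it: they put C8-N5 ahead, though not by enough on every measure for a firm call.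

As to the position of the saddle point, the forecast that the transition state would be late holds: judged by how far the bond changes have come, the transition state is late.

And the shape of the path: the forecast that the path would run in two stages does not hold: the path has a single stage.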